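The forecaster thought of charge when it saw the structures. The reaction as drawn is `c1(COc2ccc(cc2)C[N:6](CCC[CH2:3][Br:8])[C@@H](C(=O)NC)C)ccccc1>>O=C(NC)[C@H]([N+:6]1(Cc2ccc(OCc3ccccc3)cc2)[CH2:3]CCC1)C.[Br-:8]`. In kind, the step is a cyclisation in which an amine displaces bromide from its own chain. On the left N6 is a neutral nitrogen carrying three carbon substituents, and C3 is the methylene end of a four-carbon chain bonded to Br8. On the right the product holds a five-membered ring with a positive nitrogen, beside a bromide anion. N6-C3 forms and C3-Br8 breaks.

The forecaster reasoned that a neutral molecule giving a cation and an anion would separate charge in the gas phase, and that this separation would push the barrier up. The forecaster pictured N6 attacking C3 from behind. It reasoned that the four-carbon tether would suit ring closure. The forecaster judged that the branched carbon and the benzyl group on the nitrogen would raise the barrier a little, and that the amide group would do the same by reducing the nucleophilicity of N6. The amide hydrogen was thought to swing toward the departing bromide in a weak contact, and that contact should offset part of the cost of separating charge. From these effects the forecaster inferred a figure for the barrier. The forecaster pictured a fairly late transition state, with the bromide carrying much of the negative charge. Substantial ionization in the gas phase should stretch C3-Br8 well beyond its normal length. The forming N6-C3 should be clearly longer than a finished ammonium bond, and the forecaster reasoned that the late transition state and the tether would keep it short.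

The neural network potential OrbMol v2 yielded both geometries and energies. The measure is gas-phase free energy (298 K and 1 atm, low modes treated after Grimme), from the minimum on the reactant side. The ring closure has a barrier that comes to 26.1 kcal/mol. The blind guess of 23.0 kcal/mol for the barrier came out 3.1 kcal/mol too low. The step itself has a reaction energy of -0.8 kcal/mol between the path's two minima, the products staying together as an ion pair. The barrier rests on a single initial conformer.

Now the two changing bonds. The bond orders are Wiberg values, computed with GFN2-xTB. The saddle point carries N6-C3 with a bond order of 0.30 at the saddle and C3-Br8 with a bond order of 0.56. By these bond orders, the transition state lies earlier than the fairly late one the forecaster pictured. In the reactant the calculation gives C3-Br8 at 1.96 Å at the reactant end. The optimised saddle point has C3-Br8 at 2.50 Å in the transition state. The forecast of 2.55 Å for C3-Br8 turned out 0.05 Å too long. The product has N6-C3 at 1.53 Å in the path's last minimum. The saddle point has N6-C3 measuring 2.09 Å at the saddle. The forecast of 2.05 Å for N6-C3 was 0.04 Å too short. The potential stands in for ωB97M-V in def2-TZVPD.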